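A: The bonds to look at are those of this step: `CC(C)c1ccc(/[N:3]=[C:1](\C)[N:9]=[N+:7]=[N-:2])cc1>>CC(C)c1ccc(-[n:3]2[c:1](C)[n:9][n:7][n:2]2)cc1`
A: N3-N2 forms, joining the aryl-bearing nitrogen to the terminal azide nitrogen. C1-N9 gains double-bond character, and N3-C1 and N9-N7 each drop to a single bond. The product as drawn carries a five-membered ring.
A: The step drawn here, read from left to right, is an azide-tetrazole ring closure.
B: How high is the saddle point on the way there? And does "the barrier" stay one number when the kind of energy or the starting point of the count changes?
A: We need a convention to begin with: unless something else is named, an energy here is an electronic energy at ωB97M-V/def2-TZVP on geometries from B3LYP-D3(BJ)/def2-SVP in the gas phase, and a barrier is counted from the reactant at its lowest located minimum. For this step the calculation finds a 14.6 kcal/mol barrier in electronic energy above the reactant at its lowest located minimum at ωB97M-V/def2-TZVP//B3LYP-D3(BJ)/def2-SVP in the gas phase.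
B: Take the kinds of energy in turn. Where does the zero-point correction place it?
A: The saddle point then stands at a 14.2 kcal/mol barrier in electronic energy with zero-point energy above the reactant at its lowest located minimum at ωB97M-V/def2-TZVP//B3LYP-D3(BJ)/def2-SVP in the gas phase.
B: And enthalpy?
A: Here the step shows a 13.7 kcal/mol barrier in enthalpy above the reactant at its lowest located minimum at ωB97M-V/def2-TZVP//B3LYP-D3(BJ)/def2-SVP in the gas phase. At the geometry level, going from electronic energy to enthalpy at B3LYP-D3(BJ)/def2-SVP in the gas phase moves the barrier, counted from the reactant at its lowest located minimum, by 1.0 kcal/mol, which counts as about the same.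
B: Free energy comes next. What exactly is that quantity?
A: The free energy of activation is the difference in free energy between the transition state and the minimum from which the count starts. The harmonic treatment yields a 14.8 kcal/mol barrier in free energy (harmonic, 1 atm) above the reactant at its lowest located minimum at ωB97M-V/def2-TZVP//B3LYP-D3(BJ)/def2-SVP in the gas phase.
B: What happens with the treatment of the low modes?
A: That version of the count yields a 14.7 kcal/mol barrier in free energy (low modes after Grimme, 1 atm) above the reactant at its lowest located minimum at ωB97M-V/def2-TZVP//B3LYP-D3(BJ)/def2-SVP in the gas phase.
B: And the standard state?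
A: With the other standard state, the step shows a 14.7 kcal/mol barrier in free energy (low modes after Grimme, 1 M) above the reactant at its lowest located minimum at ωB97M-V/def2-TZVP//B3LYP-D3(BJ)/def2-SVP in the gas phase. Its harmonic counterpart is a 14.8 kcal/mol barrier in free energy (harmonic, 1 M) above the reactant at its lowest located minimum at ωB97M-V/def2-TZVP//B3LYP-D3(BJ)/def2-SVP in the gas phase.
B: Now the starting point. The reactant is one molecule, so no separated partners come into it. What does the minimum at the reactant end of the path give as a zero of its own?
A: From there the calculation has a 14.6 kcal/mol barrier in electronic energy above the minimum at the reactant end of the path at ωB97M-V/def2-TZVP//B3LYP-D3(BJ)/def2-SVP in the gas phase.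
B: Where does the step lead?
A: The path ends with a -12.5 kcal/mol reaction energy in electronic energy between the minima at the two ends of the path at B3LYP-D3(BJ)/def2-SVP in the gas phase. The step also shows a -18.8 kcal/mol reaction energy in electronic energy between the minima at the two ends of the path at ωB97M-V/def2-TZVP//B3LYP-D3(BJ)/def2-SVP in the gas phase.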